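Which bonds have to be made and which broken between the named atoms in `[H]/N=[C:2](\[C:3](C)=O)[NH2:6]>>C[CH:3]=O.N=[C:2]=[NH:6]`? A carbon-hydrogen bond forms, a carbon-carbon bond breaks, a hydrogen-nitrogen bond breaks and a carbon-nitrogen single bond becomes a double bond: this step and the other members of its class, steps that start from one molecule, taken from two public data sets and computed anew, share this pattern of bonds. The class takes in which changing bonds share an atom and leaves out all else in a structure; in size the members go up to 9 non-hydrogen atoms.

C3-H6 has to be made, and N6-H6 and C2-C3 have to be broken. The reactant `[H]/N=[C:2](/[NH2:6])[C:3](C)=O` is a single molecule, an amidine whose carbon bears an acetyl group. That carbon is C2: it holds an imine nitrogen through a double bond, the amino nitrogen N6 through a single bond, and C3 through a single bond. C3 is the carbonyl carbon of the acetyl group, with a methyl group and a doubly bonded oxygen on it and no hydrogen. N6 carries two hydrogens, and H6 is one of them. H6 leaves N6 and ends on C3, the atom that C2 gives up. At the saddle point C2, C3, H6 and N6 make up the ring of four reacting atoms. Two molecules result. C3, now bonded to the former H6, is the aldehyde carbon of acetaldehyde, `CC=O`. C2-N6 rises to a double bond. C2 now bears two nitrogens, each through a double bond, in carbodiimide, `N=[C:2]=[NH:6]`, and N6 bears one hydrogen.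

One level throughout, B3LYP-D3(BJ)/def2-SVP, gas phase, geometries and harmonic frequencies included; in this class one molecule passes through the saddle point; each barrier is taken from the minimum at the reactant end of the path. No vibration is ever at rest; what all of them keep at absolute zero is the zero-point energy, and its change enters the barrier. In electronic energy the barrier is 94.9 kcal/mol, with zero-point energy 88.2 kcal/mol: this step's correction comes to -6.7 kcal/mol. The class is counted over 163 steps: their median correction is -5.1 kcal/mol, and four in five of them fall between -6.6 kcal/mol and -3.5 kcal/mol; the step told here lies under that range. To estimate a further step of this class, take 5.1 kcal/mol off its electronic barrier and expect to be within 1.6 kcal/mol, as for at least four in five counted steps. The rule's answer for this step is 89.8 kcal/mol, the calculated barrier 88.2 kcal/mol; they part by 1.6 kcal/mol: inside the margin; the margin is the greater distance from the median to an end of the range, so a step past the end nearer the median may still fall inside it.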